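Across `O=[C:2]([CH:3]=[N+:4]=[N-:1])[CH2:7]Cc1cc(F)cc(F)c1>>[N:1]#[N:4].O=[C:2]=[CH:3][CH2:7]Cc1cc(F)cc(F)c1`, one bond has to be made, C7-C3, and two have to be broken, C7-C2 and C3-N4. As drawn, from left to right, this step is a Wolff rearrangement.

The left side is one molecule, the diazo ketone `[N-:1]=[N+:4]=[CH:3][C:2](=O)[CH2:7]Cc1cc(F)cc(F)c1`, and the right side holds two, dinitrogen `[N:1]#[N:4]` and the ketene `O=[C:2]=[CH:3][CH2:7]Cc1cc(F)cc(F)c1`. In the diazo ketone, C2 is the carbonyl carbon and C3 is the diazo carbon, which carries one hydrogen; a single bond joins C2 and C3. N4 is the central nitrogen of the diazo group, with a formal positive charge, and N1 is its terminal nitrogen, with a formal negative charge. C7 is a methylene carbon, and a second methylene links it to a phenyl ring with fluorine atoms at both meta positions. The new bond C7-C3 joins this methylene carbon to the former diazo carbon, and the loss of C7-C2 leaves the carbonyl carbon with no bond to the chain. The loss of C3-N4 separates the nitrogen pair from the carbon skeleton: N4 and N1 depart as one neutral molecule, with both formal charges gone, and N4-N1, drawn double in the reactant, is a triple bond in dinitrogen. C2-C3 rises to a double bond, which places C2 at the centre of the ketene unit, doubly bonded to C3 on one side and to oxygen on the other.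

The class is one in which one molecule becomes two; each reaction energy is the difference between the separate, relaxed molecules of the two sides: what the product side has, less what the reactant side has; the level is B3LYP-D3(BJ)/def2-SVP in the gas phase, for geometries and harmonic frequencies too; free energies are for ideal gases at 298.15 K, each species at 1 atm. In electronic energy the reaction energy is -20.7 kcal/mol, in free energy -33.7 kcal/mol: this step's correction comes to -13.0 kcal/mol. By itself the entropy term is -11.1 kcal/mol: each of the two products has translation and rotation of its own, where the one reactant had a single share; beside the entropy term stands -1.9 kcal/mol of zero-point energy and thermal enthalpy. For the 8,144 computed steps of whatever class in which one molecule becomes two, the largest with 24 non-hydrogen atoms, the corrections have their median at -15.1 kcal/mol; -17.1 kcal/mol to -13.3 kcal/mol holds four in five; without a class to go by, the estimate is the electronic reaction energy less 15.1 kcal/mol, give or take 2.0 kcal/mol. That margin comes from the steps counted, most of which lose a small molecule, and does not hold for every class: many steps that split a molecule take off about 18 kcal/mol. -12.7 kcal/mol is the median correction of 110 counted steps of this one class; four in five of them lie from -13.3 kcal/mol to -12.1 kcal/mol; the step told here stands inside that range. On a further step of the class the estimate of the reaction energy in free energy is its electronic reaction energy less 12.7 kcal/mol, give or take 0.6 kcal/mol, as far as that range reaches from the median; it is the correction's spread that the margin measures: how accurate the reaction energy is at this level is another matter. The coarser rule, worked on this step, gives -35.8 kcal/mol where the calculation has -33.7 kcal/mol: 2.1 kcal/mol apart, outside the coarser rule's margin of 2.0 kcal/mol. With the class known, -20.7 kcal/mol less 12.7 kcal/mol comes to -33.4 kcal/mol, which leaves 0.3 kcal/mol to the computed -33.7 kcal/mol, inside the class's margin of 0.6 kcal/mol; here the class's rule comes nearer. With the geometries unchanged, a better level, ωB97M-V/def2-TZVP, gives this step an electronic reaction energy of -31.8 kcal/mol.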